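`O=C1N(C[CH:5]=[CH2:1])c2c(cc(Cl)c(Cl)[c:4]2)[C@@]2(N1C)C(=O)NC(N2)=O`

The bonds to name here are C1-C4 and C1-C5, and this is the step as drawn: `O=C1N(C[CH:5]=[CH2:1])c2c(cc(Cl)c(Cl)[c:4]2)[C@@]2(N1C)C(=O)NC(N2)=O>>[CH:5]1[CH2:1][c:4]2c3N(C(=O)N([C@]4(NC(=O)NC4=O)c3cc(c2Cl)Cl)C)C1`. What happens here is a closure of a six-membered ring by an aryl radical on an allyl group. Now read the two sides against each other. C1-C4 forms. C1-C5 becomes a single bond. As drawn, no bond breaks.

What sits around these atoms? In the reactant, C4 is the ring carbon with the unpaired electron; one of its neighbours bears a chlorine, and the other bears the ring nitrogen that carries the allyl group. C1 is the terminal methylene of that allyl group. C5 is its inner carbon, joined to the methylene on the nitrogen. In the product, C1 is a methylene between C4 and C5, and the unpaired electron stands on C5.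

That leaves you with two questions. How far apart are C1 and C4 at the saddle, and how much has C1-C5 stretched there? And how high is the barrier?

Take the geometry. The reactant has C1-C5 of length 1.32 Å at the reactant end. The transition state shows a C1-C4 separation of 2.37 Å at the saddle point, alongside a C1-C5 distance of 1.34 Å at the saddle. In the product you find a C1-C4 length of 1.51 Å at the end of the path and a C1-C5 distance of 1.48 Å at the path's product end.

Now the energies. For these, gas-phase electronic energy is meant, counted from the minimum on the reactant side. OrbMol v2 (a neural network potential) gave energies and geometries. What does it cost to reach the transition state? The calculation finds a barrier of 2.9 kcal/mol. And where does the step come out? The balance is a -40.5 kcal/mol reaction energy, between the path's two minima. The barrier comes from one initial conformer. The potential aims to copy ωB97M-V/def2-TZVPD.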